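The reaction reads `CO/[CH:4]=[CH:1]/[CH:6]=[CH2:2].COC[CH:3]=[S:9]>>COC[C@@H:3]1[CH2:2][CH:6]=[CH:1][C@H:4](OC)[S:9]1`. In the diene, C4 carries a methoxy group, and the opposite terminus, C2, is a methylene end. In the thiocarbonyl compound, C3 carries a methoxymethyl group and is double-bonded to the sulfur atom S9. Two bonds form, C2-C3 and C4-S9, and they close a six-membered ring that contains sulfur. In the same step, C3-S9 drops to a single bond, C2-C6 and C1-C4 each drop to a single bond, and C6-C1 rises to a double bond. The step drawn here, read from left to right, is a hetero-Diels-Alder reaction of a diene with a thiocarbonyl compound.

How high is the saddle point between these two ends of the path? And what happens to that height as one kind of energy replaces another? One convention anchors the comparison: energies are given in electronic energy at ωB97M-V/def2-TZVP//B3LYP-D3(BJ)/def2-SVP in the gas phase and a barrier is counted from the separated molecules, unless something else is named. The starting value is a 5.1 kcal/mol barrier at ωB97M-V/def2-TZVP//B3LYP-D3(BJ)/def2-SVP in the gas phase, in electronic energy, above the separated molecules.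

Zero-point energy is the vibrational energy that a molecule keeps even in its vibrational ground state. Including this term, the step has a 6.3 kcal/mol barrier at ωB97M-V/def2-TZVP//B3LYP-D3(BJ)/def2-SVP in the gas phase, in electronic energy with zero-point energy, above the separated molecules. The next kind of energy is enthalpy, and the step then has a 6.0 kcal/mol barrier at ωB97M-V/def2-TZVP//B3LYP-D3(BJ)/def2-SVP in the gas phase, in enthalpy, above the separated molecules. Free energy comes next, where the saddle point carries an 18.7 kcal/mol barrier at ωB97M-V/def2-TZVP//B3LYP-D3(BJ)/def2-SVP in the gas phase, in free energy (harmonic, 1 atm), above the separated molecules. Compared at the level of the geometries, the barrier, counted from the separated molecules, rises by 13.6 kcal/mol when free energy (harmonic, 1 atm) takes the place of electronic energy at B3LYP-D3(BJ)/def2-SVP in the gas phase. What does the treatment of the low modes do to this value? The answer is a 19.6 kcal/mol barrier at ωB97M-V/def2-TZVP//B3LYP-D3(BJ)/def2-SVP in the gas phase, in free energy (low modes after Grimme, 1 atm), above the separated molecules.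

The standard state is the remaining term. For the harmonic treatment, the step has a 16.8 kcal/mol barrier at ωB97M-V/def2-TZVP//B3LYP-D3(BJ)/def2-SVP in the gas phase, in free energy (harmonic, 1 M), above the separated molecules. For the low-mode treatment, the step has a 17.7 kcal/mol barrier at ωB97M-V/def2-TZVP//B3LYP-D3(BJ)/def2-SVP in the gas phase, in free energy (low modes after Grimme, 1 M), above the separated molecules.

Where does the step lead? The step has a -38.2 kcal/mol reaction energy at B3LYP-D3(BJ)/def2-SVP in the gas phase, in electronic energy, between the minima at the two ends of the path. The step shows a -42.8 kcal/mol reaction energy at ωB97M-V/def2-TZVP//B3LYP-D3(BJ)/def2-SVP in the gas phase, in electronic energy, between the minima at the two ends of the path.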